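`FC(F)(F)C(F)(F)[c:7]1[cH:9][cH:11][cH:4][c:6]([O:2][CH2:1][CH:13]=[CH2:8])[cH:3]1`

Let us start with what is drawn. We have a benzene ring of six carbons. C6 carries the oxygen O2, and O2 carries an allyl chain that runs through C1, then C13, to the terminal methylene C8. C6 has two ring neighbours, C3 and C4, and each bears a hydrogen. C3 is also bonded to C7, which carries the pentafluoroethyl group. C4 is bonded to C11, and C11 leads through C9 back to C7.

Here is the step as drawn: `FC(F)(F)C(F)(F)[c:7]1[cH:9][cH:11][cH:4][c:6]([O:2][CH2:1][CH:13]=[CH2:8])[cH:3]1>>FC(F)(F)C(F)(F)[C:7]1=[CH:3][C:6](=[O:2])[C@@H:4]([CH2:8][CH:13]=[CH2:1])[CH:11]=[CH:9]1`. Reading across, C4-C8 forms and O2-C1 breaks. C6-O2 rises to a double bond, C1-C13 rises to a double bond, and C13-C8 drops to a single bond. C4 keeps its hydrogen and now also holds the allyl chain, joined through C8.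

As drawn, from left to right, this step is a Claisen-type [3,3]-sigmatropic rearrangement of an allyl vinyl or allyl aryl ether, sulfide or amine. The saddle point in the calculation has the chair shape. How high does it stand? Which number do we mean when we say the barrier, and how far do our choices move it?

Let us fix a convention for the board: energies are given in electronic energy at ωB97M-V/def2-TZVP//B3LYP-D3(BJ)/def2-SVP in the gas phase, unless something else is named, and a barrier is counted from the reactant at its lowest located minimum. On that footing, the calculation gives a barrier of 41.0 kcal/mol in electronic energy above the reactant at its lowest located minimum at ωB97M-V/def2-TZVP//B3LYP-D3(BJ)/def2-SVP in the gas phase.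

Now we keep the structures and change the kind of energy. Zero-point energy comes in with a barrier of 39.5 kcal/mol in electronic energy with zero-point energy above the reactant at its lowest located minimum at ωB97M-V/def2-TZVP//B3LYP-D3(BJ)/def2-SVP in the gas phase. Seen from the level of the geometries, going from electronic energy to electronic energy with zero-point energy at B3LYP-D3(BJ)/def2-SVP in the gas phase lowers the barrier, counted from the reactant at its lowest located minimum, by 1.5 kcal/mol.

Enthalpy is the next kind on the board. By the enthalpy of activation we mean the enthalpy of the transition state minus that of the reactant. For this step we have a barrier of 39.1 kcal/mol in enthalpy above the reactant at its lowest located minimum at ωB97M-V/def2-TZVP//B3LYP-D3(BJ)/def2-SVP in the gas phase. The same comparison on the geometry side is this: going from electronic energy to enthalpy at B3LYP-D3(BJ)/def2-SVP in the gas phase lowers the barrier, counted from the reactant at its lowest located minimum, by 1.9 kcal/mol.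

Free energy comes next, and here we find a barrier of 40.7 kcal/mol in free energy (harmonic, 1 atm) above the reactant at its lowest located minimum at ωB97M-V/def2-TZVP//B3LYP-D3(BJ)/def2-SVP in the gas phase. On the geometry side, going from electronic energy to free energy (harmonic, 1 atm) at B3LYP-D3(BJ)/def2-SVP in the gas phase moves the barrier, counted from the reactant at its lowest located minimum, by 0.3 kcal/mol, which counts as about the same.

Then we turn to the low modes. Their treatment brings us to a barrier of 40.2 kcal/mol in free energy (low modes after Grimme, 1 atm) above the reactant at its lowest located minimum at ωB97M-V/def2-TZVP//B3LYP-D3(BJ)/def2-SVP in the gas phase. For the geometry side, going from electronic energy to free energy (low modes after Grimme, 1 atm) at B3LYP-D3(BJ)/def2-SVP in the gas phase moves the barrier, counted from the reactant at its lowest located minimum, by 0.8 kcal/mol, which counts as about the same.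

The standard state remains. The harmonic treatment now stands at a barrier of 40.7 kcal/mol in free energy (harmonic, 1 M) above the reactant at its lowest located minimum at ωB97M-V/def2-TZVP//B3LYP-D3(BJ)/def2-SVP in the gas phase. With the low modes treated as before, we write a barrier of 40.2 kcal/mol in free energy (low modes after Grimme, 1 M) above the reactant at its lowest located minimum at ωB97M-V/def2-TZVP//B3LYP-D3(BJ)/def2-SVP in the gas phase.

Now we hold the geometries and change the method. Side by side, the barrier in electronic energy above the reactant at its lowest located minimum in the gas phase, always with the saddle point and the minima on both sides as optimised at B3LYP-D3(BJ)/def2-SVP, comes to 35.2 kcal/mol at B3LYP-D3(BJ)/def2-SVP, 36.6 kcal/mol at PBE0-D3(BJ)/def2-TZVP, 39.7 kcal/mol at ωB97X-D/6-311+G(d,p), 41.1 kcal/mol at ωB97X-D/def2-TZVP and 41.0 kcal/mol at ωB97M-V/def2-TZVP. We can set each one against the geometry's own level. For the first, going from B3LYP-D3(BJ)/def2-SVP to PBE0-D3(BJ)/def2-TZVP//B3LYP-D3(BJ)/def2-SVP, in electronic energy in the gas phase, raises the barrier, counted from the reactant at its lowest located minimum, by 1.4 kcal/mol. For the second, going from B3LYP-D3(BJ)/def2-SVP to ωB97X-D/6-311+G(d,p)//B3LYP-D3(BJ)/def2-SVP, in electronic energy in the gas phase, raises the barrier, counted from the reactant at its lowest located minimum, by 4.5 kcal/mol. For the third, going from B3LYP-D3(BJ)/def2-SVP to ωB97X-D/def2-TZVP//B3LYP-D3(BJ)/def2-SVP, in electronic energy in the gas phase, raises the barrier, counted from the reactant at its lowest located minimum, by 5.9 kcal/mol.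

That leaves the product, the ring ketone at the end of the path. The step has a reaction energy of 14.9 kcal/mol in electronic energy between the minima at the two ends of the path at B3LYP-D3(BJ)/def2-SVP in the gas phase. It also has a reaction energy of 13.4 kcal/mol in electronic energy between the minima at the two ends of the path at ωB97M-V/def2-TZVP//B3LYP-D3(BJ)/def2-SVP in the gas phase.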